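A: Here is the step: `CCOC(=O)[C@H]1[C@H](C)[C@@H:5]2[CH:2]=[N:9][C@@:6]1(C)[N:4]=[N:8]2>>CCOC(=O)[C@H]1[C@H](C)[CH:5]=[CH:2][N:9]=[C:6]1C.[N:8]#[N:4]`.

B: What came to the forecaster's mind on seeing that?

A: The forecaster thought of a bicycle that would shed its azo bridge in one move.

B: Walk me through the drawing before we go on. Which atoms hold the bicycle together?

A: C5 and C6 are the bridgeheads. One bridge is the azo unit of N4 and N8. A second bridge is C2 and N9, joined by a double bond. The third bridge is two saturated carbons, one with the ester group and one with a methyl group. C6 carries a methyl group of its own, and C5 carries a hydrogen.

B: And what has to change on the way to the products?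

A: C6-N4 and N8-C5 break. N4 and N8 leave as `N#N`. C5-C2 rises to a double bond. C6-N9 rises to a double bond as well, and C2-N9 drops to a single bond. The ring left behind holds six atoms: `CCOC(=O)[C@@H]1C(C)=NC=C[C@H]1C`. As drawn, from left to right, this step is a retro-Diels-Alder loss of dinitrogen from the bridged adduct of an azine and an alkene or allene.

B: What did the forecaster make of the barrier?

A: The forecaster reasoned that both bonds would weaken jointly while the new double bonds took shape. It argued that the unsaturated second bridge would keep the barrier down. It guessed a figure for the barrier on those grounds.

B: And the two bonds to nitrogen at the saddle point? The bridgeheads differ.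

A: The forecaster reasoned that C6 should release its nitrogen more readily because it is the more substituted carbon. It expected both bonds to be stretched at the transition state, with C6-N4 the longer. N8-C5 was expected to trail slightly.

B: Where on the path was the transition state expected to lie?

A: The forecaster argued that a strongly exothermic step should have an early transition state. It reasoned that the nitrogen pair would already be preformed in the reactant.

B: Let us have the energies, then. What about the two ends of the step?

A: Unless something else is named, barriers are counted from the reactant at its lowest located minimum and given in electronic energy, in the gas phase, at ωB97M-V/def2-TZVP//B3LYP-D3(BJ)/def2-SVP. For the two ends, the calculation has a reaction energy of -35.1 kcal/mol between the separate, relaxed molecules of the two sides, in electronic energy at ωB97M-V/def2-TZVP//B3LYP-D3(BJ)/def2-SVP in the gas phase.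

B: And the climb between them?

A: The climb comes out as a barrier of 10.4 kcal/mol above the reactant at its lowest located minimum, in electronic energy at ωB97M-V/def2-TZVP//B3LYP-D3(BJ)/def2-SVP in the gas phase. The blind forecast of 20.0 kcal/mol for the barrier in electronic energy above the reactant at its lowest located minimum at ωB97M-V/def2-TZVP//B3LYP-D3(BJ)/def2-SVP in the gas phase turned out 9.6 kcal/mol too high.

B: Now the geometry. Start at C6.

A: The reactant has C6-N4 at 1.52 Å at the reactant end of the path, and the optimised saddle point has C6-N4 at 1.81 Å at the transition state. The forecast of 2.15 Å for C6-N4 turned out 0.34 Å too long.

B: And at the other bridgehead?

A: There the reactant has N8-C5 at 1.51 Å at the reactant end of the path, and the saddle point has N8-C5 at 1.82 Å at the transition state. The forecast of 2.05 Å for N8-C5 turned out 0.23 Å too long.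

B: What else does the saddle point hold, beyond distances?

A: Bond orders are Wiberg bond orders in the IAO basis and charges are IAO charges, at B3LYP-D3(BJ)/def2-SVP. The two bonds to nitrogen show a C6-N4 bond order of 0.57 at the transition state and an N8-C5 bond order of 0.58. The nitrogen pair carries an N4-N8 bond order of 2.33. Around the ring, the computed structure has a C6-N9 bond order of 1.25, a C5-C2 bond order of 1.24 and a C2-N9 bond order of 1.58.

B: How do the two breaking bonds compare in progress?

A: The two breaking bonds have made 38% of their change in bond order on average. At the transition state, N8-C5 and C6-N4 are about equally far along.

B: And over the whole path?

A: The path has a single stage, and along the path N8-C5 and C6-N4 change together.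

B: So where does the saddle point stand?

A: The blind forecast that the transition state would be early holds: the saddle point is early.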